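Start with me at the reactant end, with both molecules as drawn: `O=C(C(F)(F)F)[C:11]1=[CH:13][CH:3]=[CH:1][CH2:5][CH2:10]1.N#C/[CH:4]=[CH:9]\C#N>>O=C(C(F)(F)F)[c:11]1[cH:13][cH:3][cH:1][cH:5][cH:10]1.N#C[CH2:4][CH2:9]C#N`. The step drawn here, read from left to right, is a transfer of two hydrogens from a dihydroarene to an alkene, drawn as one step.

Take the left-hand partner first. It is a six-membered ring, and C11 carries a carbonyl group with a trifluoromethyl group on it. Which ring bonds are drawn double? Two of them, C11-C13 and C3-C1, and C13-C3 joins them. The remaining ring atoms, C5 and C10, are neighbours, and each carries two hydrogens. C5 is bonded to C1, C10 to C11. Give one hydrogen on each of them a name of its own: H5 on C5 and H10 on C10.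

Now the right-hand partner. Here you have two carbons, C4 and C9, joined by a double bond, and each carries a cyano group.

What must change between the two sides of the arrow? H5 moves from C5 to C4, and H10 moves from C10 to C9. So two bonds break, H5-C5 and C10-H10, and two form, H5-C4 and H10-C9. C4-C9 drops to a single bond, and C5-C10 gains double-bond character. On the right of the arrow the ring is a benzene ring with the carbonyl group on C11, and the cyano groups stand on two methylene carbons, C4 and C9.

Now for the walk along the path, and two conventions to carry with you. For the energies, the level is B3LYP-D3(BJ)/def2-SVP in the gas phase and the energies are given in electronic energy, unless something else is named; a barrier is counted from the complex of the two partners. For the bonds, the bond orders are of Wiberg's kind, in the IAO basis and the charges are IAO charges. Along the path the bonds change in one stage.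

Where does the transition state lie? The transition state lies at 49% of the stretch of the path in which the bonds change. Judged by how far the bond changes have come, the transition state is central.

How high is that transition state? You are looking at a barrier of 26.3 kcal/mol in electronic energy above the complex of the two partners at B3LYP-D3(BJ)/def2-SVP in the gas phase. Beside it stands a barrier of 34.7 kcal/mol in electronic energy above the complex of the two partners at ωB97M-V/def2-TZVP//B3LYP-D3(BJ)/def2-SVP in the gas phase.

Now keep your eye on H5 and H10, and on the carbons that share them: C5 and C10 in the ring, C4 and C9 in the other partner. How do the bonds to H5 and H10 stand just beyond the transition state? 51% into the stretch of the path in which the bonds change, the electronic energy at B3LYP-D3(BJ)/def2-SVP in the gas phase stands at 25.9 kcal/mol above the complex of the two partners; H5-C4 is 1.39 Å long (bond order 0.45), H10-C9 is 1.50 Å long (0.35), H5-C5 is 1.38 Å long (0.44), C10-H10 is 1.28 Å long (0.55).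

Stay with H5-C4, H10-C9, H5-C5 and C10-H10. Where do these bonds stand towards the close of the stretch? 95% into that stretch the energy stands at -14.3 kcal/mol; H5-C4 is 1.10 Å long (bond order 0.86), H10-C9 is 1.10 Å long (0.85), H5-C5 is 1.86 Å long (0.05), C10-H10 is 1.85 Å long (0.06). The point at 95% of that stretch is not the path's end: its energy stands 22.5 kcal/mol above the minimum at the product end of the path. The calculation gives a reaction energy in electronic energy between the minima at the two ends of the path at B3LYP-D3(BJ)/def2-SVP in the gas phase that comes to -36.8 kcal/mol.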